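The forecaster reasoned from `C/[CH:7]=[CH:9]/[CH:8]=[CH2:1].O=[N+]([O-])[C:6]#[C:2]C(F)(F)F>>C[C@@H:7]1[CH:9]=[CH:8][CH2:1][C:6]([N+](=O)[O-])=[C:2]1C(F)(F)F` that C1 and C7 should close onto C6 and C2 in a single transition state. As drawn, from left to right, this step is a Diels-Alder reaction with an alkyne as the dienophile. Partner A is `[CH2:1]=[CH:8]/[CH:9]=[CH:7]/C`, which bears C1, C7, C8 and C9, and partner B is `O=[N+]([O-])[C:6]#[C:2]C(F)(F)F`, which bears C2 and C6.

I read the drawing before anything else. The methyl group sits on C7. The nitro group sits on C6 and the trifluoromethyl group on C2. Two bonds form, C1-C6 and C7-C2, so a six-membered ring closes. C8-C9 rises to a double bond. C1-C8 and C9-C7 each drop to a single bond. C6-C2 is triple in partner B and double in the product. That much I can commit to from the structures alone.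

Now the reasoning on the barrier. The forecaster reasoned that the methyl group should push up the filled frontier orbital of partner A. It reasoned that the nitro and trifluoromethyl groups should leave partner B very short of electrons. The forecaster judged that this pairing would bring the barrier well under that of an unactivated diene and alkyne. The forecaster expected the barrier to carry a cost for holding the diene curled.

Next, the two forming bonds. The forecaster expected them to differ in length. It reasoned that C1-C6 should be the shorter one, joining the open end of the diene to the carbon with the nitro group. It argued that positive charge should gather on an allyl unit whose end C7 would be helped by the methyl group. The forecaster thought that C7-C2 would join two substituted carbons and would lag.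

Then the look of the transition state. The forecaster pictured the alkyne bond only partly engaged and the diene still largely planar, with charge transfer already under way. It concluded that the transition state should be neither very early nor late, and central.

I turn to the calculation and take each question in order. The height of the climb comes first, and I need its terms. Here the level is ωB97M-V/def2-TZVP//B3LYP-D3(BJ)/def2-SVP in the gas phase, energies are told in electronic energy and a barrier is measured from the separated molecules, save where something else is named. The calculation gives an 8.5 kcal/mol barrier at ωB97M-V/def2-TZVP//B3LYP-D3(BJ)/def2-SVP in the gas phase, in electronic energy, above the separated molecules. The blind forecast of 13.0 kcal/mol for the barrier in electronic energy above the separated molecules at ωB97M-V/def2-TZVP//B3LYP-D3(BJ)/def2-SVP in the gas phase turned out 4.5 kcal/mol too high.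

The saddle point has a single imaginary frequency of 265i cm-1. The path runs in one stage. The step as a whole has a -84.7 kcal/mol reaction energy at ωB97M-V/def2-TZVP//B3LYP-D3(BJ)/def2-SVP in the gas phase, in electronic energy, between the separate, relaxed molecules of the two sides.

Now the frontier orbitals, partner by partner. I take partner A with the HOMO of partner A at -6.2 eV at B3LYP-D3(BJ)/def2-SVP and the LUMO of partner A at -0.8 eV at B3LYP-D3(BJ)/def2-SVP. I take partner B with the HOMO of partner B at -8.9 eV at B3LYP-D3(BJ)/def2-SVP and the LUMO of partner B at -3.7 eV at B3LYP-D3(BJ)/def2-SVP. The gap from the HOMO of partner A to the LUMO of partner B at B3LYP-D3(BJ)/def2-SVP, 2.5 eV, is smaller than the gap from the HOMO of partner B to the LUMO of partner A at B3LYP-D3(BJ)/def2-SVP, 8.1 eV.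

Back to the distances. The optimised structure has C1-C6 at 2.28 Å at the transition state. The forecast of 2.18 Å for C1-C6 turned out 0.10 Å too short, which counts as a hit. I go on to the other forming bond. The same structure has C7-C2 at 2.58 Å. The forecast of 2.42 Å for C7-C2 turned out 0.16 Å too short. At the other end I read C1-C6 at 1.50 Å at the product end of the path and C7-C2 at 1.52 Å.

The imaginary mode is my next check. C1-C6 makes up 75% of the stretching of the two forming bonds in the imaginary mode, and C7-C2 makes up 25% of the stretching of the two forming bonds in the imaginary mode.

For the last question I need one more convention. Bond orders are Wiberg bond orders in the IAO basis and charges are IAO charges, at B3LYP-D3(BJ)/def2-SVP. The forming bonds show a C1-C6 bond order of 0.24 at the transition state and a C7-C2 bond order of 0.18. Along the carbon chain of partner A I find a C8-C9 bond order of 1.27, a C1-C8 bond order of 1.61 and a C9-C7 bond order of 1.61. The alkyne carbons show a C6-C2 bond order of 2.46. In terms of progress, C1-C6 has made 24% of its change in bond order, and C7-C2 has made 18% of its change in bond order. The two forming bonds have made 21% of their change in bond order on average.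

That leaves the look of the transition state. The blind forecast that the transition state would be central does not hold: the transition state is early.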